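Can you take me through this step, from the structures to its barrier?

Gladly, and we begin with the drawing, `C[CH:9](C[C:4](C#N)=[O:8])[CH2:1][OH:5]>>C[CH:9]1C[C:4]1(C#N)[OH:8].[O:5]=[CH2:1]`, where a cyano group and the carbonyl oxygen O8 sit on C4, while a methyl group and a hydroxymethyl arm, C1 with its O5-H5 hydroxyl group, sit on C9.

In this step, as in every member of its class, a carbon-carbon bond forms, a hydrogen-oxygen bond forms, a carbon-carbon bond breaks, a hydrogen-oxygen bond breaks, a carbon-oxygen single bond becomes a double bond and a carbon-oxygen double bond becomes a single bond; the members are steps that start from one molecule, all from two public data sets and recomputed here.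

Membership goes by the changing bonds and by which of them share an atom, not by what else the molecule bears; the largest member has 10 non-hydrogen atoms.

The reactant, `C[CH:9]([CH2:1][OH:5])C[C:4](=[O:8])C#N`, is one open chain. A single methylene group links C4 to C9, and C9 also carries one hydrogen. H5 is the hydroxyl hydrogen on O5. The O5-H5 bond breaks, and H5 ends up on the carbonyl oxygen as the O8-H5 bond forms. C4-O8 drops to a single bond. C9-C1 breaks, and C1-O5 rises to a double bond, which gives formaldehyde, `[CH2:1]=[O:5]`. The C9-C4 bond forms between two carbons that share the methylene neighbour, so a three-membered ring closes. That ring of C4, C9 and the methylene carbon is what is new in the other product, `C[CH:9]1C[C:4]1([OH:8])C#N`, where C4 now bears a hydroxyl group as well as the cyano group. At the saddle point, the reacting atoms C9, C4, O8, H5, O5 and C1 form a ring of six atoms.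

Measured from the minimum at the reactant end of the path, the two barriers share one level, B3LYP-D3(BJ)/def2-SVP, which also gave geometries and harmonic frequencies; the gas counts as ideal, 1 atm, 298.15 K; in this class one molecule passes through the saddle point.

To the electronic barrier are added the changes in zero-point energy and thermal enthalpy and the entropy term, which is minus the temperature times the change in entropy.

The electronic barrier of this step, 58.6 kcal/mol, becomes 54.9 kcal/mol in free energy: the correction amounts to -3.7 kcal/mol.

Over 162 counted steps of the class: a median correction of -2.6 kcal/mol, -4.0 kcal/mol to -1.5 kcal/mol for four in five; this step's correction lies inside that range.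

With only the electronic barrier of a further step in hand: take off 2.6 kcal/mol, keep 1.4 kcal/mol as margin; at least four of five counted steps lay inside.

Applied here the rule yields 56.0 kcal/mol, the calculation 54.9 kcal/mol; that leaves 1.1 kcal/mol, which is inside the margin.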